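`F[C:4]([CH:6]=[CH2:9])=[CH2:10].O=C1C=C(Cl)C(=O)[CH:8]=[CH:5]1`

Fluorine sits on C4 of the diene `F[C:4]([CH:6]=[CH2:9])=[CH2:10]`. C4 is bonded directly to the methylene end C10, and the other methylene end, C9, is bonded to C6, which is bonded to C4. The quinone offers two ring double bonds, so the one molecule needs two sets of labels. Drawn as `O=C1C=C(Cl)C(=O)[CH:8]=[CH:5]1`, it shows C8-C5, with hydrogen on both carbons. Drawn as `O=C1C=CC(=O)[CH:2]=[C:7]1Cl`, it shows C2-C7, with hydrogen on C2 and chlorine on C7.

What must each path do? Two new carbon-carbon bonds form between the diene ends and one quinone double bond, and C6-C4 rises to a double bond, while C4-C10, C6-C9 and that quinone double bond drop to single bonds. At each transition state the reacting atoms form a ring of six atoms. Paths 1, 2, 3 and 4 use C8-C5: C9-C5 and C10-C8 form in paths 1 and 2, C9-C8 and C10-C5 in paths 3 and 4. Paths 5, 6, 7 and 8 use C2-C7: C9-C7 and C10-C2 form in paths 5 and 6, C9-C2 and C10-C7 in paths 7 and 8. Paths 1, 3, 5 and 7 are endo; paths 2, 4, 6 and 8 are exo.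

What could one say before any calculation? The forecaster reasoned that chlorine would shield C2-C7. The forecaster expected paths 1, 2, 3 and 4 all to lie below paths 5, 6, 7 and 8. It reasoned that C10 would be the nucleophilic end of the diene and that it should seek the more electrophilic alkene carbon. The forecaster judged that C8 would be that carbon on the bare bond, and that C2 would be the accessible one on the chlorinated bond. It expected paths 1 and 2 to lie below paths 3 and 4, and it expected paths 5 and 6 to lie below paths 7 and 8. The forecaster argued that endo should lie below exo within each pair. Barriers are counted from the separated molecules; unless something else is named they are given in electronic energy, in the gas phase, at ωB97M-V/def2-TZVP//B3LYP-D3(BJ)/def2-SVP. On the sequence of all eight: the blind forecast that the barriers would rise in the order path 1, path 2, path 3, path 4, path 5, path 6, path 7 and path 8 does not hold: in rising order of the barrier in electronic energy above the separated molecules at ωB97M-V/def2-TZVP//B3LYP-D3(BJ)/def2-SVP in the gas phase: path 3, 14.3 kcal/mol, and path 1, 14.6 kcal/mol, about the same; path 5, 15.9 kcal/mol, and path 7, 15.9 kcal/mol, about the same; path 4, 17.1 kcal/mol, and path 2, 17.2 kcal/mol, about the same; path 8, 18.6 kcal/mol, and path 6, 18.8 kcal/mol, about the same.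

How far apart are paths 1 and 3? The barrier in electronic energy above the separated molecules at ωB97M-V/def2-TZVP//B3LYP-D3(BJ)/def2-SVP in the gas phase of path 1 and that of path 3 lie 0.3 kcal/mol apart, which counts as about the same, and path 3 and path 1 lie too close to name a winner. Where do the other paths stand from path 3? The barrier in electronic energy above the separated molecules at ωB97M-V/def2-TZVP//B3LYP-D3(BJ)/def2-SVP in the gas phase of path 5 lies 1.6 kcal/mol above that of path 3. Path 4 forms the same two bonds as path 3, and the barrier in electronic energy above the separated molecules at ωB97M-V/def2-TZVP//B3LYP-D3(BJ)/def2-SVP in the gas phase of path 3 lies 2.8 kcal/mol below that of path 4. Path 8 forms C10-C7 at the chlorine-bearing carbon, and the barrier in electronic energy above the separated molecules at ωB97M-V/def2-TZVP//B3LYP-D3(BJ)/def2-SVP in the gas phase of path 8 lies 4.3 kcal/mol above that of path 3.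

What has to be known about the transition states themselves? Bond orders are Wiberg bond orders in the IAO basis and charges are IAO charges, at B3LYP-D3(BJ)/def2-SVP. The transition state is early in all eight paths. How far have the two new bonds come on path 1? C9-C5 has made 34% of its change in bond order at the transition state of path 1, and C10-C8 has made 35% of its change in bond order. At the transition state of path 1, C10-C8 and C9-C5 are about equally far along. Path 3 pairs the same carbons the other way round: C9-C8 has made 32% of its change in bond order at the transition state of path 3, and C10-C5 has made 38% of its change in bond order. Path 5 closes C9-C7 and C10-C2, and there C9-C7 has made 26% of its change in bond order at the transition state of path 5, while C10-C2 has made 46% of its change in bond order. C10-C2 is further along than C9-C7 at the transition state of path 5.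

One question is left: do the products differ in energy? In rising order of the reaction energy in electronic energy between the separate, relaxed molecules of the two sides at ωB97M-V/def2-TZVP//B3LYP-D3(BJ)/def2-SVP in the gas phase: path 8, -45.2 kcal/mol, and path 5, -45.1 kcal/mol, and path 6, -45.1 kcal/mol, and path 7, -45.1 kcal/mol, and path 3, -45.0 kcal/mol, and path 4, -45.0 kcal/mol, and path 1, -44.9 kcal/mol, and path 2, -44.9 kcal/mol, about the same.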